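Student: How high is the barrier for splitting `CCC(O)C(=O)O` into an enol and formic acid through a ring of four atoms, and how well can one estimate it from the drawing alone?

Let us begin with what the forecaster could see. It had the structures of reactant and products, the list of bonds that change, the level of theory and the medium. It had no number from any calculation. The labelled reaction is `C[CH2:1][CH:8](O)[C:3](=O)O>>C/[CH:1]=[CH:8]\O.O=[CH:3]O`. In the reactant, H1 sits on C1, C1 is bonded to C8, and C8 bears a hydroxyl group and the carboxyl carbon C3. Between reactant and products C1-H1 breaks, C3-H1 forms and C8-C3 breaks. The products are the enol `C/[CH:1]=[CH:8]\O` and formic acid `O=[CH:3]O`. The reacting atoms C1, C8, C3 and H1 form a ring of four atoms at the transition state.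

From that drawing the forecaster reasoned that so tight a ring would be electronically awkward. It reasoned that the hydrogen would have to bridge two carbons, and mistakenly took both to change hybridisation: C1 does, but C3 is trigonal in both the reactant and formic acid. It thought that a migrating hydrogen would find no charge stabilisation worth naming in the gas phase, so the barrier was expected to be very high. The forecaster judged that the hydroxyl group on C8, the carbonyl oxygen on C3 and the methyl group on C1 would each help only slightly. For the geometry, the forecaster pictured H1 clearly stretched away from C1 but not handed over. It expected C8-C3 to be distinctly elongated, with the carbon-carbon bond only partly broken. Weighing these, the forecaster concluded that the transition state would be central.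

Now to the calculation, and whose it is. The saddle point and the energies, at B3LYP-D3/TZVP, come from the RGD1 data set, which assigned the saddle point to this reaction with a trained classifier and reports no path followed from it at a DFT level; ours, on the data set's geometries, are the bond orders and charges, at B3LYP-D3(BJ)/def2-SVP. On conventions: what follows is electronic energy at B3LYP-D3/TZVP in the gas phase wherever nothing else is named, with each barrier counted from the reactant as the data set optimised it on its own.

Geometry comes before energy. The saddle point shows C3-H1 at 1.21 Å and C1-H1 at 1.64 Å and C8-C3 at 1.67 Å at the transition state. To ask how far each bond has changed we need a measure: the bond orders are of Wiberg's kind, in the IAO basis and the charges are IAO charges, at B3LYP-D3(BJ)/def2-SVP on the data set's geometries. On the two bonds to hydrogen: C3-H1 has made 70% of its change in bond order at the transition state, and C1-H1 has made 76% of its change in bond order. On the carbon-carbon bond: C8-C3 has made 25% of its change in bond order. Averaged over the ring, the three forming and breaking bonds have made 57% of their change in bond order on average, and the calculation gives a synchronicity of 0.72 at the transition state. The fourth side of the ring has a bond order of 1.08 for C8-C1 at the transition state.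

Then the energies. The calculation gives a 90.6 kcal/mol barrier in electronic energy at B3LYP-D3/TZVP in the gas phase (above the reactant as the data set optimised it on its own). For the two sides it gives a reaction energy in electronic energy at B3LYP-D3/TZVP in the gas phase (between the molecules of the two sides, each as the data set optimised it on its own) that comes to 30.3 kcal/mol. For the way back it gives a 60.2 kcal/mol reverse barrier in electronic energy at B3LYP-D3/TZVP in the gas phase (above the separate products, each as the data set optimised it on its own).

That leaves the comparison, item by item. On the height: the blind forecast of 76.0 kcal/mol for the barrier in electronic energy at B3LYP-D3/TZVP in the gas phase (above the reactant as the data set optimised it on its own) lies 14.6 kcal/mol under the calculated value. On the bond from C1 to the hydrogen: the blind forecast of 1.40 Å for C1-H1 at the transition state is 0.24 Å shorter than the calculated value. On the carbon-carbon bond that breaks: the forecast of 2.10 Å for C8-C3 is 0.43 Å longer than the calculated value. On the position of the saddle point: the blind forecast that the transition state would be central holds: the saddle point is central.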